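What can be read off the drawing before any number is asked for? The reactant is `[H]/N=C(/C)[C:4](C)([CH:9]=[C:3]=[CH2:8])[CH3:1]`. C4 is a quaternary carbon that carries four carbon groups: the methyl group C1, a second methyl group, the imine carbon, and C9, the inner end of the allene. The allene runs from C9 through C3 to the terminal methylene C8. H1 is one of the hydrogens on C1. The products are propyne, `[CH3:8][C:3]#[CH:9]`, and an imine with a new methylene end, `[H]/N=C(/C)[C:4](C)=[CH2:1]`.

Which bonds have to change? C1-H1 breaks. C4-C9 breaks. C8-H1 forms. C4-C1 rises to a double bond, C3-C9 rises to a triple bond, and C8-C3 drops to a single bond. The reacting atoms H1, C1, C4, C9, C3 and C8 form a ring of six atoms at the transition state.

What would one say without a calculation? The forecaster reasoned that the alkene growing at C4 would be conjugated with the imine and that this should bring the barrier down somewhat. The forecaster thought that the methyl hydrogen would be hard to remove, and it reasoned that the allene end would be a willing but not eager place for it to go. From these two sides it guessed a barrier a little under what it thought usual for this kind of fragmentation. On the sequence, the forecaster expected the hydrogen shift to run ahead of the carbon-carbon scission. It expected the hydrogen to be shared between its two carbons at the saddle point, with the carbon-carbon bond merely stretched there. The forecaster pictured a transition state lying centrally, and it expected a path in two stages through that one saddle point.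

Two conventions have to be fixed before anything can be checked. For the energies, what follows is electronic energy at B3LYP-D3(BJ)/def2-SVP in the gas phase wherever nothing else is named, with each barrier counted from the minimum at the reactant end of the path. For the bonds, the charges are IAO charges and the bond orders are of Wiberg's kind, in the IAO basis.

Where do the three bonds that are made or broken stand near the start of the stretch? In the calculation, 4% into the stretch of the path in which the bonds change, the electronic energy at B3LYP-D3(BJ)/def2-SVP in the gas phase stands at 22.4 kcal/mol above the minimum at the reactant end of the path; C8-H1 is 1.98 Å long (bond order 0.04), C1-H1 is 1.10 Å long (0.92), C4-C9 is 1.67 Å long (0.88).

What has to be known next is where the top of the path sits. According to the computed path, the transition state lies at 57% of the stretch of the path in which the bonds change. The blind forecast that the transition state would be central holds: judged by how far the bond changes have come, the transition state is central.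

How high is that top? The climb comes out as a 56.6 kcal/mol barrier in electronic energy above the minimum at the reactant end of the path at B3LYP-D3(BJ)/def2-SVP in the gas phase. A single-point energy on the same geometries yields a 62.5 kcal/mol barrier in electronic energy above the minimum at the reactant end of the path at ωB97M-V/def2-TZVP//B3LYP-D3(BJ)/def2-SVP in the gas phase. As for the height, the blind forecast of 47.0 kcal/mol for the barrier in electronic energy above the minimum at the reactant end of the path at B3LYP-D3(BJ)/def2-SVP in the gas phase lies 9.6 kcal/mol under the calculated value.

Do hydrogen and carbon move at separate times? For the carbon-carbon bond, C4-C9 is half changed at 50% of the stretch of the path in which the bonds change. For the hydrogen, C1-H1 is half changed at 56% of that stretch, and C8-H1 is half changed at 57% of that stretch. On the sequence of the two breaking bonds: the blind forecast that C1-H1 would change before C4-C9 along the path is one that these numbers lean against: they put C4-C9 ahead, though not by enough on every measure for a firm call. Regarding the form of the path, the forecast that the path would run in two stages does not hold: the path runs in one stage.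

What is left of the old bonds beyond the top, on the side of propyne and the new imine? There, 76% into the stretch of the path in which the bonds change, the electronic energy at B3LYP-D3(BJ)/def2-SVP in the gas phase stands at 48.9 kcal/mol above the minimum at the reactant end of the path; C8-H1 is 1.14 Å long (bond order 0.80), C1-H1 is 1.76 Å long (0.13), C4-C9 is 2.32 Å long (0.14).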